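The step is drawn as `C[Si](C)(C)C[C:4]#[N+:3][CH-:5][C:2](C)=[CH2:9]>>C[Si](C)(C)C[C:4]1=[N:3][CH:5]=[C:2](C)[CH2:9]1`. As drawn, from left to right, this step is a 1,5-electrocyclisation of a C-vinyl nitrile ylide. C4, at one end of the reacting chain, bears a trimethylsilylmethyl group, a methylene that links it to a silicon atom with three methyl groups. Its other neighbour is N3, joined to it by a formal triple bond, and N3 carries the positive charge. N3 is joined by a single bond to C5, a carbon with one hydrogen and the negative charge. C5 is bonded to C2, which bears a methyl group and is double-bonded to the terminal methylene carbon C9. C4 and C9 are the two ends of the chain, and C4-C9 forms between them. C2-C9 drops to a single bond, and C5-C2 rises to a double bond. The product `C[C:2]1=[CH:5][N:3]=[C:4](C[Si](C)(C)C)[CH2:9]1` carries no formal charges and holds a new five-membered ring; C4 now bears a carbon-nitrogen double bond and the new bond to C9, and C9 is a ring methylene. On geometries from B3LYP-D3(BJ)/def2-SVP throughout: electronic energies in the gas phase, with barriers from the reactant at its lowest located minimum. From M06-2X/def2-TZVP to ωB97M-V/def2-TZVP this step's barrier goes from 12.6 kcal/mol to 9.5 kcal/mol: by -3.1 kcal/mol. The moves of 145 steps computed alike in its class have the median -3.0 kcal/mol; eight of ten are found in the span from -3.4 kcal/mol to -2.6 kcal/mol: this step lies inside that span. The barrier at ωB97M-V/def2-TZVP of a next step computed alike is estimated by its barrier at M06-2X/def2-TZVP with the class's median added, give or take 0.4 kcal/mol: for eight of ten or more of the counted steps the allowance was enough. Left as it stands, this step's 12.6 kcal/mol at M06-2X/def2-TZVP lies 3.1 kcal/mol from its barrier at ωB97M-V/def2-TZVP; the sum with the median is 9.6 kcal/mol, 0.1 kcal/mol the distance left: within the allowance. The 145 steps counted include this step.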